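Question: for the step `C=[CH2:1].[H]/N=[C-:5]/[NH+:9]=[N:2]/O>>[H]/N=[CH:5]/[NH:9][N:2](O)[CH:1]=C`, how high is the barrier, how long are the changing bonds at the transition state, and where on the path does the saddle point lie?

The forecaster thought at once of a group transfer of the ene kind, one that would be out of the ordinary. The structures as drawn give the frame. Partner A is `[H]/N=[C-:5]/[NH+:9]=[N:2]/O`, which bears N2, C5 and N9, and partner B is `C=[CH2:1]`, which bears C1 and H1. In the drawing C5 carries a formal negative charge, N9 a formal positive charge, and N2 bears the hydroxy group. Partner B has only vinylic hydrogens, and H1 is one of them. The drawn structures name the bonds that are made and unmade in the step. C5-H1 forms, N2-C1 forms, and C1-H1 breaks. The reacting atoms C1, H1, C5, N9 and N2 make up a ring of five atoms at the transition state.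

On the barrier, the forecaster reasoned that a ring of this size would be tighter than the ring of an ordinary ene reaction, and that this should add to the cost. The forecaster argued that the negatively charged carbon would act as a strong base, so that taking up H1 should be assisted. Against that, it reasoned that a vinylic bond to hydrogen would be strong and poorly polarised. The forecaster thought that the alkene carbon would gain no help from its neighbours in taking on the new bond to nitrogen. The hydroxy group was thought to do nothing much for N2 as an electrophile. The forecaster concluded that the cost of the ring and of the strong bond should outweigh the help from the basic carbon.

On the geometry, the forecaster pictured a hydrogen transfer that would run ahead of the bond to nitrogen. C1-H1 was expected to be clearly stretched at the saddle point, while N2-C1 was expected to be still long. The forecaster judged that such a mixture should place the transition state midway between the complex and the product, and its guess was central.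

Now the calculation, beginning with the geometry. The bond to be made between the two heavy atoms comes up for inspection, and the optimised saddle point has an N2-C1 distance of 2.05 Å at the transition state; at the far side of the step the same pair of atoms stands at an N2-C1 distance of 1.41 Å at the product end of the path. On this length, the blind forecast of 2.05 Å for N2-C1 at the transition state was exactly right, which counts as a hit. The bond that gives up the hydrogen starts from a C1-H1 distance of 1.10 Å at the reactant end of the path, and the saddle point shows a C1-H1 distance of 1.26 Å at the transition state. The forecast of 1.38 Å for C1-H1 was 0.12 Å too long, which counts as a hit. The receiving carbon completes the picture of the ring with a C5-H1 distance of 1.48 Å.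

The energy is the next question, and it needs a convention: energies are given in electronic energy at ωB97M-V/def2-TZVP//B3LYP-D3(BJ)/def2-SVP in the gas phase, unless something else is named, and a barrier is counted from the complex of the two partners. Splitting the climb into its parts, the calculation asks 12.8 kcal/mol of electronic energy to distort partner A into its transition-state shape at B3LYP-D3(BJ)/def2-SVP in the gas phase. For the other molecule it asks 16.0 kcal/mol of electronic energy to distort partner B into its transition-state shape at B3LYP-D3(BJ)/def2-SVP in the gas phase. Set against these two costs is an electronic interaction energy of -15.3 kcal/mol between the two distorted partners at the transition state at B3LYP-D3(BJ)/def2-SVP in the gas phase. Counted from the free molecules, the computed climb is a 13.6 kcal/mol barrier in electronic energy above the separated molecules at B3LYP-D3(BJ)/def2-SVP in the gas phase. From the complex, the step has a 21.1 kcal/mol barrier in electronic energy above the complex of the two partners at ωB97M-V/def2-TZVP//B3LYP-D3(BJ)/def2-SVP in the gas phase. As to the height, the blind forecast of 34.0 kcal/mol for the barrier in electronic energy above the complex of the two partners at ωB97M-V/def2-TZVP//B3LYP-D3(BJ)/def2-SVP in the gas phase was 12.9 kcal/mol too high. The two ends of the path are separated by a -65.4 kcal/mol reaction energy in electronic energy between the minima at the two ends of the path at ωB97M-V/def2-TZVP//B3LYP-D3(BJ)/def2-SVP in the gas phase.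

What remains is the place of the saddle point on the path, which is read from the bond orders; by bond order is meant the Wiberg bond order in the IAO basis, by charge the IAO charge, at B3LYP-D3(BJ)/def2-SVP. The three bonds of the ring show a C5-H1 bond order of 0.35 at the transition state, an N2-C1 bond order of 0.41 and a C1-H1 bond order of 0.58. By these bond orders, the guess that the hydrogen transfer would run ahead of the bond to nitrogen does not hold. Expressed as progress, on average the three forming and breaking bonds stand at 38% of their change in bond order. For the position of the transition state: the blind forecast that the transition state would be central does not hold: the saddle point is early.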